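`C=[CH:4][CH:7](C)[CH2:2][C:1](C)(C=O)[CH3:5]`

Let us write down the bonds on the board. C4-H5 forms. C5-H5 breaks, C1-C2 breaks, and C7-C4 breaks. That leaves C1-C5, which rises to a double bond, and C7-C2, which rises to a double bond as well. The reactant is `C=[CH:4][CH:7](C)[CH2:2][C:1](C)(C=O)[CH3:5]`, one chain, and the products are three molecules: `C[C:1](C=O)=[CH2:5]`, `C[CH:7]=[CH2:2]` and `C=[CH2:4]`.

Now we look at what sits where. C1 is quaternary: it carries a methyl group, the aldehyde group, the methyl carbon C5 with H5, and the methylene C2. C2 is bonded to C7, which carries a methyl group and the vinyl carbon C4. So we can trace a loop with the marker: H5, C5, C1, C2, C7, C4, and back to H5. The reacting atoms form a ring of six atoms at the transition state.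

What do we want to know? Where does H5 sit between its two carbons? How stretched are C1-C2 and C7-C4? How far has each bond come in that one picture?

The saddle point and the energies are the RGD1 data set's: electronic energies at B3LYP-D3/TZVP in the gas phase, each side as the set optimised it, each molecule on its own. The set assigned the saddle point to this reaction with a trained classifier and reports no path followed from it at a DFT level. Bond orders (Wiberg, IAO basis) and IAO charges are ours, at B3LYP-D3(BJ)/def2-SVP on the set's geometries.

We take the hydrogen to begin with, where the optimised saddle point tells us that C4-H5 at the transition state, 1.23 Å, is shorter than C5-H5, 1.46 Å. For the carbon skeleton, C7-C4 at the transition state, 1.99 Å, is shorter than C1-C2, 2.26 Å. In bond orders, the bond order of C1-C2 at the transition state, 0.37, is smaller than that of C7-C4, 0.49.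

How do the shares of change compare? Here at the transition state, C4-H5, C5-H5 and C1-C2 are about equally far along. For the remaining bond, C7-C4 has made 51% of its change in bond order at the transition state. Across the set, the four forming and breaking bonds have made 60% of their change in bond order on average, and the saddle point is central.

How high is the climb for three bonds breaking in one ring? The calculation finds a 96.1 kcal/mol barrier above the reactant. How do the two sides compare? The computed balance is a reaction energy that comes to 38.3 kcal/mol. And for the way back, three molecules joining into one chain, there is a reverse barrier above the separate products that comes to 57.9 kcal/mol.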